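Reacting atoms and what sits on them, straight from the drawing: `[CH2:4]=[N+:3]=[N-:7].COC(=O)CN1C(=O)[CH:6]=[CH:8]C1=O>>COC(=O)CN1C(=O)[C@@H:6]2[CH2:4][N:3]=[N:7][C@@H:8]2C1=O`. As drawn, from left to right, this step is a 1,3-dipolar cycloaddition of a diazo compound to an alkene. C4 of `[CH2:4]=[N+:3]=[N-:7]` is a bare methylene end, with two hydrogens and a double bond to N3. N3 is the middle atom of the chain and is drawn with a formal plus charge. N7 is the terminal nitrogen, drawn with a formal minus charge, and it bears no substituent. In `COC(=O)CN1C(=O)[CH:6]=[CH:8]C1=O` the reacting atoms are C6 and C8, the two carbons joined by the double bond of a five-membered imide ring. Each of them carries one hydrogen and is bonded to one of the two carbonyl carbons of that ring. Both carbonyl carbons sit on the ring nitrogen. That nitrogen bears a methylene group, which leads on to a methyl ester outside the ring. The ester group has no bond to any reacting atom. Two bonds form: C4-C6 joins the methylene carbon to one alkene carbon, and N7-C8 joins the terminal nitrogen to the other. C4-N3 drops to a single bond, and C6-C8 drops to a single bond. At the saddle point the reacting atoms C4, N3, N7, C8 and C6 form a ring of five atoms. The product has a new five-membered ring, fused to the imide ring along C6-C8, with N3 doubly bonded to N7 and no formal charges. C4 is now a methylene between C6 and N3, and C6 and C8 are stereocentres, each still bearing one hydrogen and one carbonyl carbon. Electronic energies in the gas phase, barriers from the complex of the two partners; both levels on geometries from B3LYP-D3(BJ)/def2-SVP. The two molecules first bind to a complex that lies 9.4 kcal/mol below them at B3LYP-D3(BJ)/def2-SVP; from the separated molecules the saddle point stands at 0.5 kcal/mol: the barriers here count from the complex, where the climb starts. The depth of the complex is no sharp number here: in a double-zeta basis close partners borrow each other's basis functions, and that lowers both the complex and the transition state by a few kcal/mol against the separated molecules. +0.7 kcal/mol: by so much this step's barrier moves from B3LYP-D3(BJ)/def2-SVP, 9.9 kcal/mol, to B3LYP-D3(BJ)/def2-TZVP, 10.6 kcal/mol. In its class, 674 steps computed alike, the same change comes to +1.0 kcal/mol in the median and to between +0.4 kcal/mol and +1.7 kcal/mol in eight of ten: this step lies inside that span. The barrier at B3LYP-D3(BJ)/def2-SVP with the class's median added came within 0.7 kcal/mol of the barrier at B3LYP-D3(BJ)/def2-TZVP in eight of ten or more of these steps: allow for as much on a next step of the class. For this step the sum is 10.9 kcal/mol and the barrier at B3LYP-D3(BJ)/def2-TZVP 10.6 kcal/mol: 0.3 kcal/mol apart, within the allowance; taken as it is, the barrier at B3LYP-D3(BJ)/def2-SVP misses that at B3LYP-D3(BJ)/def2-TZVP by 0.7 kcal/mol; this step is itself among the 674 steps counted.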